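In `CC[C:7]([C+](OC)[CH:4]=[CH2:9])=[CH2:6]>>CC[C:7]1=C(OC)[CH+:4][CH2:9][CH2:6]1`, the bond to be made is C9-C6, and the double bonds to be given up are C9-C4 and C7-C6. The step drawn here, read from left to right, is a 4 pi electrocyclic ring closure of a pentadienyl cation. The reactant is an open-chain cation with five carbons in a row: C6, C7, a central carbon, C4 and C9. That central carbon has no label of its own; it carries the methoxy group and the formal positive charge. On one side of it, C7 bears an ethyl group and is double-bonded to C6, a methylene end. On the other side, C4 bears a single hydrogen and is double-bonded to C9, the other methylene end. C6 and C9 are the two ends of the chain, and as drawn they are not bonded to each other. The one bond that forms is C9-C6, joining those two ends. No bond breaks in this step. C9-C4 drops to a single bond, and C7-C6 drops to a single bond. The product has a five-membered carbon ring made of C6, C7, the methoxy-bearing carbon, C4 and C9. New in it are the C9-C6 bond and a double bond between C7 and the methoxy-bearing carbon, so the ethyl group and the methoxy group stand on the two ends of that double bond. C4 now carries the formal positive charge and still bears its one hydrogen, while C6 and C9 are both ring methylene carbons. On geometries from B3LYP-D3(BJ)/def2-SVP throughout: electronic energies in the gas phase, with barriers from the reactant at its lowest located minimum. This step's barrier is 14.7 kcal/mol at B3LYP-D3(BJ)/def2-SVP and 14.8 kcal/mol at B3LYP-D3(BJ)/def2-TZVP: it moves by +0.1 kcal/mol. That move has a median of 0.0 kcal/mol in its class (188 steps computed alike) and runs from -0.8 kcal/mol to +0.4 kcal/mol in eight of ten: this step lies inside that span. The class's median move, 0.0 kcal/mol, is small: what counts on a next step of this class computed alike is the allowance: the barrier at B3LYP-D3(BJ)/def2-SVP with the median added came within 0.8 kcal/mol of the barrier at B3LYP-D3(BJ)/def2-TZVP in eight of ten or more of these steps. This step's own sum, 14.7 kcal/mol, misses its barrier at B3LYP-D3(BJ)/def2-TZVP by 0.1 kcal/mol: within the allowance; without the median added the miss is 0.1 kcal/mol; this step is itself among the 188 steps counted.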